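Which bonds change in `COC(OC)[C@@H:7]1[CH:5]=[CH:3][CH2:11][CH:1]=[CH:10]1>>COC(OC)[c:7]1[cH:5][cH:3][cH:11][cH:1][cH:10]1.[H][H]`, and what barrier does this step have? As drawn, from left to right, this step is a loss of dihydrogen from a cyclohexa-1,4-diene to an arene. The bond to be made is H7-H11; the bonds to be broken are H7-C7 and C11-H11. The reactant is a six-membered carbon ring, read round as C7, C5, C3, C11, C1, C10, with C5-C3 and C1-C10 as its two double bonds. C7 and C11 stand opposite each other in this ring, and neither belongs to a double bond. C7 carries H7 and the dimethoxymethyl group, whose carbon bears two methoxy groups and one hydrogen. C11 carries H11 and one further hydrogen. C7-C5, C7-C10, C3-C11 and C11-C1, each drawn single in the diene, gain double-bond character. The products are dihydrogen, made of H7 and H11, and a benzene ring with the dimethoxymethyl group on C7, its six ring bonds drawn alike. In that ring C7 bears no hydrogen and C11 bears one. A solvent model enters by single points alone, on the geometries optimised in the gas phase; barriers are told in electronic energy, at B3LYP-D3(BJ)/def2-SVP; every barrier is taken from the reactant at its lowest located minimum. The barrier of this step is 46.1 kcal/mol in the gas phase, 46.0 kcal/mol in a conductor-like polarizable continuum model of acetonitrile; the shift with the change of medium is -0.1 kcal/mol. Across the 117 steps counted in this class, a median shift of -0.3 kcal/mol is found, and a span of -0.5 kcal/mol to -0.1 kcal/mol for eight of ten; this step, itself counted, lies at the upper edge of that span. As for a further step of this class, to get the barrier in the conductor-like model of acetonitrile, take 0.3 kcal/mol off the one in the gas phase, plus or minus 0.2 kcal/mol, the span's greatest distance from the median; the margin is on the shift alone, not on how true the continuum model is; the margin of this class is larger than half of its median shift (0.2 kcal/mol against 0.3 kcal/mol): in eight of ten counted steps the barrier shifts the same way, by -0.5 kcal/mol at one end and -0.1 kcal/mol at the other. This step's barrier by the rule is 46.1 kcal/mol less 0.3 kcal/mol, which is 45.8 kcal/mol; the barrier computed in the conductor-like model of acetonitrile is 46.0 kcal/mol, a distance of 0.2 kcal/mol, inside the margin; had nothing been taken off, only 0.1 kcal/mol would lie between the two: this step is served better without the rule.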